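`Clc1ccc([N:3]=[N+:6]=[N-:8])cc1.O=C[CH:7]=[CH2:1]`

Each azide in this series carries one group on N3, the azide nitrogen that meets the methylene end of the alkene. The other terminus, N8, meets C7, the alkene carbon that bears the aldehyde group of `[CH2:1]=[CH:7]C=O`. N6 stands between N3 and N8 and has no substituent, and C1 carries only hydrogens. Drawn for the 4-chlorophenyl member, the reaction is `Clc1ccc([N:3]=[N+:6]=[N-:8])cc1.O=C[CH:7]=[CH2:1]>>O=C[C@H:7]1[N:8]=[N:6][N:3](c2ccc(Cl)cc2)[CH2:1]1`. Two bonds form, N3-C1 and N8-C7, and the reacting atoms make a ring of five atoms at the transition state. C1-C7 drops to a single bond and N3-N6 drops to a single bond. The product is a five-membered ring of three nitrogens and two carbons, with the aldehyde group on C7 and the varied group on N3.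

Only that group on N3 differs from member to member. The four azides are `[N-:8]=[N+:6]=[N:3]c1ccc(Cl)cc1`, `[N-:8]=[N+:6]=[N:3]c1ccc(F)cc1`, `[N-:8]=[N+:6]=[N:3]S(=O)(=O)c1ccccc1` and `N#Cc1ccc([N:3]=[N+:6]=[N-:8])cc1`. They fall into two groups by the atom bonded to N3. In three of them it is a ring carbon of a benzene ring, and the chlorine, the fluorine or the cyano group sits para to N3, on the opposite ring atom. In the fourth it is a sulfur that also carries two oxygens and a phenyl ring.

The forecaster reasoned that the alkene would need electrons from the filled pi system of the azide, and that any group draining density from the azide would weaken that donation and raise the barrier. The forecaster expected that the fluoro group would withdraw only mildly and give some density back, and that the 4-fluorophenyl member would have the lowest barrier of the aryl azides. The forecaster expected that the chloro group would withdraw a little more and give back less, and that the 4-chlorophenyl barrier would stand slightly above. The cyano group should withdraw strongly and leave the poorest donor, and the 4-cyanophenyl member should stand highest among the aryl azides. The forecaster argued that the sulfonyl group would withdraw strongly without conjugating with the azide as an aryl ring does, and that the azide unit would bend easily toward the transition state geometry. The forecaster concluded that the phenylsulfonyl member would have the lowest barrier of all four.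

For the energies that now enter, the level is ωB97M-V/def2-TZVP//B3LYP-D3(BJ)/def2-SVP in the gas phase, the energies are given in electronic energy and a barrier is counted from the separated molecules, unless something else is named. On the barriers themselves, the blind forecast that the barriers would rise in the order the phenylsulfonyl member, the 4-fluorophenyl member, the 4-chlorophenyl member and the 4-cyanophenyl member stays open: the calculation does not settle it: in rising order of the barrier in electronic energy above the separated molecules at ωB97M-V/def2-TZVP//B3LYP-D3(BJ)/def2-SVP in the gas phase: the 4-fluorophenyl member, 16.6 kcal/mol, and the 4-chlorophenyl member, 16.8 kcal/mol, and the phenylsulfonyl member, 16.9 kcal/mol, and the 4-cyanophenyl member, 17.2 kcal/mol, about the same. The four barriers cover a range of 0.6 kcal/mol between the lowest and the highest value of the barrier in electronic energy above the separated molecules at ωB97M-V/def2-TZVP//B3LYP-D3(BJ)/def2-SVP in the gas phase in the series.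

What of the reaction energy, member by member? Ring formation from the 4-chlorophenyl azide comes with a reaction energy of -28.0 kcal/mol in electronic energy between the separate, relaxed molecules of the two sides at ωB97M-V/def2-TZVP//B3LYP-D3(BJ)/def2-SVP in the gas phase for the 4-chlorophenyl member. The 4-fluorophenyl azide gives a reaction energy of -27.7 kcal/mol in electronic energy between the separate, relaxed molecules of the two sides at ωB97M-V/def2-TZVP//B3LYP-D3(BJ)/def2-SVP in the gas phase for the 4-fluorophenyl member. The phenylsulfonyl azide shows a reaction energy of -26.8 kcal/mol in electronic energy between the separate, relaxed molecules of the two sides at ωB97M-V/def2-TZVP//B3LYP-D3(BJ)/def2-SVP in the gas phase for the phenylsulfonyl member. Closure of the ring with the 4-cyanophenyl azide brings a reaction energy of -28.6 kcal/mol in electronic energy between the separate, relaxed molecules of the two sides at ωB97M-V/def2-TZVP//B3LYP-D3(BJ)/def2-SVP in the gas phase for the 4-cyanophenyl member.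

The next question concerns the saddle point itself, and by bond order is meant the Wiberg bond order in the IAO basis, at B3LYP-D3(BJ)/def2-SVP. The transition state is early in all four members. Along the new bond at C7, in rising order of the length of N8-C7 at the transition state: the 4-chlorophenyl member, 2.25 Å, and the 4-cyanophenyl member, 2.25 Å, and the 4-fluorophenyl member, 2.25 Å, about the same; the phenylsulfonyl member, 2.29 Å. At the new bond on N3, the optimised structures have N3-C1 at 2.04 Å at the transition state of the 4-chlorophenyl member and N3-C1 at 2.03 Å at the transition state of the 4-fluorophenyl member. The two remaining azides give N3-C1 at 2.00 Å at the transition state of the phenylsulfonyl member and N3-C1 at 2.06 Å at the transition state of the 4-cyanophenyl member. In bond order, N3-C1 stands at 43% of its change in bond order at the transition state of the phenylsulfonyl member, and N8-C7 stands at 31% of its change in bond order. The 4-cyanophenyl azide completes the picture: N3-C1 stands at 39% of its change in bond order at the transition state of the 4-cyanophenyl member, and N8-C7 stands at 31% of its change in bond order.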